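Start with the drawing: `Fc1ccc([N:9]=[N+:6]=[N-:3])cc1.CO/[CH:2]=[CH:8]/C>>CO[C@@H:2]1[N:3]=[N:6][N:9](c2ccc(F)cc2)[C@H:8]1C`. The alkene, `CO/[CH:2]=[CH:8]/C`, has a methoxy group on C2 and a methyl group on C8. The azide, `Fc1ccc([N:9]=[N+:6]=[N-:3])cc1`, is a chain of three nitrogens, with N9 bonded to the aromatic ring, N6 in the middle and N3 bare at the end. Two new bonds form: N9-C8 and N3-C2. These close a ring of five atoms: N9, N6, N3, C2 and C8. C8-C2 drops to a single bond, and N9-N6 drops to a single bond. The product keeps the methoxy group on C2, the methyl group on C8 and the aromatic ring on N9.

The second reaction uses the same alkene and swaps one thing, the azide: `Fc1c(F)c(F)c([N:9]=[N+:6]=[N-:3])c(F)c1F`. The 4-fluorophenyl group carries one fluorine, on the ring carbon opposite the one bonded to N9. The pentafluorophenyl group carries fluorine on all five open ring positions, two of them on the carbons directly beside the one bonded to N9. The varied group sits directly on N9, an atom that gains a bond, and the alkene is untouched.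

Anyone choosing between these two azides has questions to put. How high is the barrier in each case? What does each transition state look like at N9-C8, the bond on the atom carrying the group, and at N3-C2, at the other end of the azide?

Here the level is ωB97M-V/def2-TZVP//B3LYP-D3(BJ)/def2-SVP in the gas phase, energies are told in electronic energy and a barrier is measured from the separated molecules, save where something else is named. In the calculation, from the 4-fluorophenyl member to the pentafluorophenyl member the barrier in electronic energy above the separated molecules at ωB97M-V/def2-TZVP//B3LYP-D3(BJ)/def2-SVP in the gas phase goes down by 2.2 kcal/mol, from 22.5 kcal/mol to 20.3 kcal/mol.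

Now to the transition state of each member, taking N9-C8 as the bond on the atom carrying the varied group, then N3-C2. How much of its change has each bond made there, and what charge stands on N9, N3, C8 and C2? The charges are IAO charges and the bond orders are of Wiberg's kind, in the IAO basis, at B3LYP-D3(BJ)/def2-SVP. As for the position on the path, the transition state is early in both members. Set side by side, the two members are about the same in the share of its change in bond order that N9-C8 has made, the share of its change in bond order that N3-C2 has made, the charge on N9, the charge on N3, the charge on C8 and the charge on C2, all at the transition state.

Where does each step end? Both reactions give the five-membered ring drawn above, with the aromatic group still on N9. Over the whole step, the computed result is that the reaction energy in electronic energy between the separate, relaxed molecules of the two sides at ωB97M-V/def2-TZVP//B3LYP-D3(BJ)/def2-SVP in the gas phase for the 4-fluorophenyl member, -30.9 kcal/mol, and that for the pentafluorophenyl member, -31.5 kcal/mol, are about the same.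

The method that supplied the geometries has its own barriers as well, and there the barrier in electronic energy above the separated molecules at B3LYP-D3(BJ)/def2-SVP in the gas phase for the pentafluorophenyl member, 13.4 kcal/mol, is lower than that for the 4-fluorophenyl member, 15.9 kcal/mol.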